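What bonds does each of the four rival paths between one dipole and one alkene make, and what barriers and transition states do these paths show?

All four paths start from the same two molecules, the dipole `CC/[CH:7]=[N+:8](/C)[CH2-:2]` and the alkene `C[C:3](CO)=[CH2:1]`. In the dipole, N8 is the middle atom and carries a methyl group, C7 carries the ethyl group, and C2 is a methylene end. In the alkene, C1 is the methylene end, and C3 carries a methyl group and a hydroxymethyl group. Two new bonds form on each path, and each drawn product holds a ring of five atoms: C7, N8, C2 and the two alkene carbons. C7-N8 drops to a single bond. C1-C3 drops to a single bond.

The fork lies in which ends meet. In one pairing, C7-C1 forms and C2-C3 forms, as drawn in `CC/[CH:7]=[N+:8](/C)[CH2-:2].C[C:3](CO)=[CH2:1]>>CC[C@@H:7]1[N:8](C)[CH2:2][C@:3](C)(CO)[CH2:1]1`, and the substituted carbons C7 and C3 stay apart. Two paths go by this pairing: the endo substituted carbons apart path leads to `CC[C@H:7]1[CH2:1][C@@:3](C)(CO)[CH2:2][N:8]1C`, and the exo substituted carbons apart path leads to `CC[C@@H:7]1[CH2:1][C@@:3](C)(CO)[CH2:2][N:8]1C`. In the other pairing, C7-C3 forms and C2-C1 forms, and the substituted carbons end up bonded. Here the exo substituted carbons bonded path leads to `CC[C@H]1N(C)CC[C@]1(C)CO`, and the endo substituted carbons bonded path leads to `CC[C@@H]1N(C)CC[C@]1(C)CO`.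

Three questions are open. What do the four transition states look like? How high is each barrier? What sets the transition states apart?

The bond orders are of Wiberg's kind, in the IAO basis and the charges are IAO charges, at B3LYP-D3(BJ)/def2-SVP. For the apart pairing, the optimised structures show lengths of 2.51 Å for C7-C1 and 2.45 Å for C2-C3 at the transition state of the endo substituted carbons apart path, and next lengths of 2.47 Å for C7-C1 and 2.51 Å for C2-C3 at the transition state of the exo substituted carbons apart path. For the bonded pairing, they show lengths of 2.48 Å for C7-C3 and 2.42 Å for C2-C1 at the transition state of the exo substituted carbons bonded path, and next lengths of 2.48 Å for C7-C3 and 2.44 Å for C2-C1 at the transition state of the endo substituted carbons bonded path.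

Now the heights. For these, the setting, unless another is named: electronic energy, ωB97M-V/def2-TZVP//B3LYP-D3(BJ)/def2-SVP, the gas phase, with a barrier measured from the separated molecules. The calculation gives a barrier on the endo substituted carbons apart path of 2.9 kcal/mol in electronic energy above the separated molecules at ωB97M-V/def2-TZVP//B3LYP-D3(BJ)/def2-SVP in the gas phase. Beside it stands a barrier on the exo substituted carbons apart path of 1.9 kcal/mol in electronic energy above the separated molecules at ωB97M-V/def2-TZVP//B3LYP-D3(BJ)/def2-SVP in the gas phase. Next comes a barrier on the exo substituted carbons bonded path of 4.0 kcal/mol in electronic energy above the separated molecules at ωB97M-V/def2-TZVP//B3LYP-D3(BJ)/def2-SVP in the gas phase. The fourth is a barrier on the endo substituted carbons bonded path of 3.8 kcal/mol in electronic energy above the separated molecules at ωB97M-V/def2-TZVP//B3LYP-D3(BJ)/def2-SVP in the gas phase.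

Set the two apart paths side by side: the barrier in electronic energy above the separated molecules at ωB97M-V/def2-TZVP//B3LYP-D3(BJ)/def2-SVP in the gas phase of the endo substituted carbons apart path and that of the exo substituted carbons apart path lie 1.0 kcal/mol apart, which counts as about the same. The exo substituted carbons apart path and the endo substituted carbons apart path lie too close to name a winner. Across the fork, the barrier in electronic energy above the separated molecules at ωB97M-V/def2-TZVP//B3LYP-D3(BJ)/def2-SVP in the gas phase on the endo substituted carbons apart path, 2.9 kcal/mol, is lower than that on the exo substituted carbons bonded path, 4.0 kcal/mol. The other two paths of the fork give a second comparison: the barrier in electronic energy above the separated molecules at ωB97M-V/def2-TZVP//B3LYP-D3(BJ)/def2-SVP in the gas phase on the exo substituted carbons apart path, 1.9 kcal/mol, is lower than that on the endo substituted carbons bonded path, 3.8 kcal/mol. Within the bonded pairing, the barrier in electronic energy above the separated molecules at ωB97M-V/def2-TZVP//B3LYP-D3(BJ)/def2-SVP in the gas phase on the endo substituted carbons bonded path, 3.8 kcal/mol, and that on the exo substituted carbons bonded path, 4.0 kcal/mol, are about the same. Over the four paths, the calculation has a range of 2.1 kcal/mol between the lowest and the highest value of the barrier in electronic energy above the separated molecules at ωB97M-V/def2-TZVP//B3LYP-D3(BJ)/def2-SVP in the gas phase in the series.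

Where on its path does each transition state stand? The transition state is early in all four paths. Which of the two new bonds has come further? At the transition state of the endo substituted carbons apart path, C2-C3 and C7-C1 are about equally far along, and C7-C1 and C2-C3 are about equally far along at the transition state of the exo substituted carbons apart path. At the transition state of the exo substituted carbons bonded path, C2-C1 and C7-C3 are about equally far along, and at the transition state of the endo substituted carbons bonded path, C2-C1 and C7-C3 are about equally far along.

Now the product side. In rising order of the reaction energy in electronic energy between the separate, relaxed molecules of the two sides at ωB97M-V/def2-TZVP//B3LYP-D3(BJ)/def2-SVP in the gas phase: the endo substituted carbons apart path, -73.2 kcal/mol, and the endo substituted carbons bonded path, -72.8 kcal/mol, and the exo substituted carbons apart path, -72.5 kcal/mol, about the same; the exo substituted carbons bonded path, -70.4 kcal/mol.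

The two apart paths also have a second pair of values. One is a barrier on the endo substituted carbons apart path of -2.0 kcal/mol in electronic energy above the separated molecules at B3LYP-D3(BJ)/def2-SVP in the gas phase. The other is a barrier on the exo substituted carbons apart path of -1.4 kcal/mol in electronic energy above the separated molecules at B3LYP-D3(BJ)/def2-SVP in the gas phase.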